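The forecaster thought first of a methyl shift joined to a proton relay. Read the drawn structures: in `[H]/[N:4]=[C:9](\C)C(C)(C)[C:7](C)([OH:2])[CH3:8]` the methyl carbon C8 sits on the carbinol carbon C7, and the hydroxyl hydrogen H2 sits on O2. In `CC(C)([C:9](C)([NH2:4])[CH3:8])[C:7](C)=[O:2]` the methyl carbon is bonded to C9 and the hydrogen to N4. The bond C8-C9 forms and C7-C8 breaks; N4-H2 forms and O2-H2 breaks.

How high should the climb be? The forecaster reasoned that the oxygen lone pair would push toward a carbonyl at C7 and expel the methyl group as a carbanion-like fragment. It reasoned that this fragment would land on the imine carbon while the nitrogen takes up the proton. The forecaster judged methyl to be a poor migrating group, since it could not stabilise the negative charge it would carry in flight. A demanding barrier for a neutral molecule was therefore expected.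

Where should the saddle point lie? The forecaster argued that the exchange of an imine and an alcohol for a ketone and an amine would release only some energy, so that the transition state should be central. The migrating methyl was expected to sit about midway between its two carbons. The proton was expected to be on its way, with its bond to oxygen stretched but still short.

What must be known first is the geometry. At the saddle point the reacting atoms form a ring of six atoms, and the optimised structure has a C8-C9 distance of 2.39 Å at the transition state. The forecast of 2.20 Å for C8-C9 was 0.19 Å too short. The bond that the methyl group leaves is the next to ask about: there the calculation finds a C7-C8 distance of 2.15 Å. And the proton? Starting from an O2-H2 distance of 0.98 Å at the reactant end of the path, the hydroxyl bond reaches an O2-H2 distance of 1.65 Å at the transition state. On this length, the forecast of 1.20 Å for O2-H2 was 0.45 Å too short. The new bond to nitrogen shows an N4-H2 distance of 1.06 Å.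

Lengths alone do not tell how far each bond has come. A convention is needed: the charges are IAO charges and the bond orders are of Wiberg's kind, in the IAO basis, at B3LYP-D3(BJ)/def2-SVP. For the proton pair, O2-H2 has made 84% of its change in bond order at the transition state, and N4-H2 has made 81% of its change in bond order. For the carbon pair, C7-C8 has made 57% of its change in bond order, while C8-C9 has made 27% of its change in bond order. Over all of them, the four forming and breaking bonds have made 62% of their change in bond order on average. As to the place of the saddle point, the blind forecast that the transition state would be central does not hold: the saddle point is late.

What remains is the energy, and it needs its own convention: barriers are counted from the minimum at the reactant end of the path; unless something else is named they are given in electronic energy, in the gas phase, at ωB97M-V/def2-TZVP//B3LYP-D3(BJ)/def2-SVP. The two ends of the path are separated by a -3.7 kcal/mol reaction energy in electronic energy between the minima at the two ends of the path at ωB97M-V/def2-TZVP//B3LYP-D3(BJ)/def2-SVP in the gas phase. For the climb itself the computed result is a barrier in electronic energy above the minimum at the reactant end of the path at ωB97M-V/def2-TZVP//B3LYP-D3(BJ)/def2-SVP in the gas phase that comes to 60.6 kcal/mol. The blind forecast of 45.0 kcal/mol for the barrier in electronic energy above the minimum at the reactant end of the path at ωB97M-V/def2-TZVP//B3LYP-D3(BJ)/def2-SVP in the gas phase was 15.6 kcal/mol too low.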